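The structures of this step, `Cl[C:1](=[CH2:8])[CH:9]=[O:3].CCO[CH:4]=[CH2:6]>>CCO[C@H:4]1[O:3][CH:9]=[C:1](Cl)[CH2:8][CH2:6]1`, place their groups on or next to the reacting atoms. In the chlorinated aldehyde, C1 carries a chlorine and is doubly bonded to the methylene end C8. C1 is also singly bonded to C9, the aldehyde carbon, whose oxygen is O3. The atoms O3, C9, C1 and C8 make a run of four, with a double bond at each end of the run and a single bond in its middle. The chlorine therefore sits on an inner atom of that run. In the other molecule, ethyl vinyl ether, C4 carries the ethoxy group through its oxygen and is doubly bonded to the methylene end C6. The ends on offer are O3 and C8 on one side and C4 and C6 on the other.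

Which end meets which? The product as drawn answers that. C8-C6 forms, a new carbon-carbon bond between the two methylene ends. O3-C4 forms, a new carbon-oxygen bond, and C4 ends up carrying two oxygens, O3 and the ethoxy oxygen. These are the two new bonds, and no bond breaks outright. The remaining change is a redistribution of double bonds: C1-C9 rises to a double bond, C8-C1 drops to a single bond, C9-O3 drops to a single bond, and C6-C4 drops to a single bond. Counting round the product gives a ring of six atoms, in the sequence O3, C9, C1, C8, C6, C4. The chlorine stays on C1, and the ethoxy group stays on C4, which is drawn as a stereocentre. At the transition state the reacting atoms form a ring of six atoms, and its shape is endo. What remains is the height of that saddle point.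

No structure was relaxed in a solvent: each number there rests on single points at the gas-phase geometries and is set against the gas phase; energies are electronic, at B3LYP-D3(BJ)/def2-SVP, the barrier counted from the complex of the two partners; 0.5 kcal/mol or less counts as about the same. The calculation finds a barrier of 13.0 kcal/mol in the gas phase. In the conductor-like model acetonitrile lowers the barrier by 2.0 kcal/mol and toluene lowers it by 1.1 kcal/mol. In SMD acetonitrile lowers the barrier by 2.3 kcal/mol and toluene lowers it by 1.3 kcal/mol. Which of the two continuum models is used, the conductor-like one or SMD, moves the barrier by no more than 0.5 kcal/mol for either solvent. By charge is meant the IAO charge. The labelled atoms are O3, the aldehyde oxygen; C9, the aldehyde carbon; C1, the carbon bearing chlorine; C8, its methylene end; C4, the carbon bearing the ethoxy group; and C6, its methylene end: at them C8-C6 forms, O3-C4 forms, C1-C9 rises to a double bond, and C8-C1, C9-O3 and C6-C4 each drop to a single bond. The labelled atoms bear about as much charge, whatever its sign, at the transition state as at the reactant end of the path: within 0.10 e. Take the 8,461 steps computed alike whose labelled atoms bear about as much charge, signs aside, at the transition state, within 0.10 e: in every 100 of them acetonitrile in the conductor-like model lowers the barrier in 54, leaves it about the same in 33 and raises it in 13; this step is among the 54 with the lower barrier; in SMD acetonitrile lowers this step's barrier.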